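`C[CH:5]=[N+:8]=[N-:7].CN(C)C(=O)[CH:6]=[C:3](C)C`

Let us look at the board. C5 is the carbon end of the diazo group, and it carries a methyl group and one hydrogen. N7 is the far nitrogen of that group, joined to N8. On the alkene, C3 carries two methyl groups, while C6 carries one hydrogen and the dimethylamide group. We write the step out as `C[CH:5]=[N+:8]=[N-:7].CN(C)C(=O)[CH:6]=[C:3](C)C>>CN(C)C(=O)[C@@H:6]1[N:7]=[N:8][C@@H:5](C)[C:3]1(C)C`. The step drawn here, read from left to right, is a 1,3-dipolar cycloaddition of a diazo compound to an alkene. We see two new bonds on the board, C5-C3 and N7-C6, and these close a ring of five atoms with C3, C5, N8, N7 and C6 in it. C3-C6 drops to a single bond, and so does C5-N8.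

The forecaster reasoned that C5 would be the nucleophilic end of the diazo compound and C3 the electrophilic end of the alkene. It thought the two methyl groups on C3 would make the bond there costly. They should also push electron density into the alkene. The forecaster judged the tertiary amide a weak activator. The methyl group on C5 should enrich the diazo compound somewhat. The forecaster reasoned from this balance to a figure for the barrier. The forecaster argued that spending two pi bonds on two sigma bonds should be strongly downhill. It reasoned that the new quaternary carbon would trim that gain. Eclipsing in the ring and the lost conjugation of the amide with the alkene should trim it further. The forecaster expected a clearly exothermic step all the same.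

Now we turn to the calculation. The setting, unless another is named: electronic energy, ωB97M-V/def2-TZVP//B3LYP-D3(BJ)/def2-SVP, the gas phase, with a barrier measured from the separated molecules. The calculation finds a barrier of 12.3 kcal/mol in electronic energy above the separated molecules at ωB97M-V/def2-TZVP//B3LYP-D3(BJ)/def2-SVP in the gas phase. As to the climb, the blind forecast of 20.0 kcal/mol for the barrier in electronic energy above the separated molecules at ωB97M-V/def2-TZVP//B3LYP-D3(BJ)/def2-SVP in the gas phase lies 7.7 kcal/mol over the calculated value.

We now walk along the ladder of energies. One rung along stands a barrier of 14.1 kcal/mol in electronic energy with zero-point energy above the separated molecules at ωB97M-V/def2-TZVP//B3LYP-D3(BJ)/def2-SVP in the gas phase. The enthalpy of activation is the heat content of the saddle point minus that of the starting molecules, with zero-point and thermal energy counted in. Here we read a barrier of 13.1 kcal/mol in enthalpy above the separated molecules at ωB97M-V/def2-TZVP//B3LYP-D3(BJ)/def2-SVP in the gas phase. Next comes a barrier of 28.4 kcal/mol in free energy (harmonic, 1 atm) above the separated molecules at ωB97M-V/def2-TZVP//B3LYP-D3(BJ)/def2-SVP in the gas phase. Grimme's treatment of the low modes gives a barrier of 28.3 kcal/mol in free energy (low modes after Grimme, 1 atm) above the separated molecules at ωB97M-V/def2-TZVP//B3LYP-D3(BJ)/def2-SVP in the gas phase. A change of standard state brings us to a barrier of 26.5 kcal/mol in free energy (low modes after Grimme, 1 M) above the separated molecules at ωB97M-V/def2-TZVP//B3LYP-D3(BJ)/def2-SVP in the gas phase.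

Where does our count start? From the other zero we read a barrier of 18.6 kcal/mol in electronic energy above the complex of the two partners at ωB97M-V/def2-TZVP//B3LYP-D3(BJ)/def2-SVP in the gas phase. The same zero carries a barrier of 22.3 kcal/mol in free energy (low modes after Grimme, 1 M) above the complex of the two partners at ωB97M-V/def2-TZVP//B3LYP-D3(BJ)/def2-SVP in the gas phase. Counted from the complex of the two partners the barrier in electronic energy at B3LYP-D3(BJ)/def2-SVP in the gas phase is 8.6 kcal/mol higher than counted from the separated molecules. Keep basis-set superposition in mind: with a double-zeta basis, partners that sit close use each other's basis functions, so the complex and the saddle point both come out a few kcal/mol too low relative to the separated molecules.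

We find a -37.1 kcal/mol reaction energy in electronic energy between the separate, relaxed molecules of the two sides at ωB97M-V/def2-TZVP//B3LYP-D3(BJ)/def2-SVP in the gas phase. The blind forecast of -33.0 kcal/mol for the reaction energy in electronic energy between the separate, relaxed molecules of the two sides at ωB97M-V/def2-TZVP//B3LYP-D3(BJ)/def2-SVP in the gas phase lies 4.1 kcal/mol over the calculated value. We also find a -30.8 kcal/mol reaction energy in electronic energy between the minima at the two ends of the path at ωB97M-V/def2-TZVP//B3LYP-D3(BJ)/def2-SVP in the gas phase. We then have a -21.8 kcal/mol reaction energy in electronic energy between the minima at the two ends of the path at B3LYP-D3(BJ)/def2-SVP in the gas phase.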